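Student: Which partner hands electrons to the other when these two molecules close a ring, and how high is the climb?

Tutor: Let us name the molecules, then look at their frontier orbitals. In what follows, partner A is `[CH2-:4]/[N+:3](C)=[CH:2]/C#N`, which bears C2, N3 and C4, and partner B is `[CH:6]#[C:1]CC`, which bears C1 and C6. The orbital energies include the HOMO of partner A at -5.3 eV at B3LYP-D3(BJ)/def2-SVP and the LUMO of partner B at 1.0 eV at B3LYP-D3(BJ)/def2-SVP. Going the opposite way, there are the HOMO of partner B at -7.3 eV at B3LYP-D3(BJ)/def2-SVP and the LUMO of partner A at -1.5 eV at B3LYP-D3(BJ)/def2-SVP. Which pairing lies closer in energy? Computed side by side, the gap from the HOMO of partner A to the LUMO of partner B at B3LYP-D3(BJ)/def2-SVP, 6.3 eV, is larger than the gap from the HOMO of partner B to the LUMO of partner A at B3LYP-D3(BJ)/def2-SVP, 5.8 eV.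

Now read the drawn structures. In partner A, N3 carries a methyl group and the formal positive charge. C4 is the methylene end with the formal negative charge, and C2 bears the cyano group. In partner B, C1 carries the ethyl group and C6 is the end of the alkyne that holds a hydrogen. Two new bonds are needed: C2-C6 forms and C4-C1 forms. The product is `CCC1=C[C@@H](C#N)N(C)C1`, a five-membered ring.

How close have the carbon pairs come at the saddle point? In the optimised structure C2-C6 at the transition state, 2.46 Å, is longer than C4-C1, 2.36 Å. Does this difference in length show up in the bonding? A convention is needed here: the bond orders are of Wiberg's kind, in the IAO basis and the charges are IAO charges, at B3LYP-D3(BJ)/def2-SVP. By that count, C4-C1 and C2-C6 are about equally far along at the transition state. Where between the two ends does this point lie? On this question, this is an early transition state.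

Your question about the direction of electron flow is answered by the fragment charges: partner A has given up 0.08 e of charge at the transition state.

Only the energies remain. Throughout, energies are given in electronic energy at PBE0-D3(BJ)/def2-SVP//B3LYP-D3(BJ)/def2-SVP in the gas phase, unless something else is named, and a barrier is counted from the complex of the two partners. The climb comes out as a 5.2 kcal/mol barrier in electronic energy above the complex of the two partners at PBE0-D3(BJ)/def2-SVP//B3LYP-D3(BJ)/def2-SVP in the gas phase. And where does the step end? It closes with a reaction energy of -78.0 kcal/mol in electronic energy between the minima at the two ends of the path at PBE0-D3(BJ)/def2-SVP//B3LYP-D3(BJ)/def2-SVP in the gas phase. For steps of this kind the more reliable ωB97M-V/def2-TZVP puts the reaction energy about 5 kcal/mol higher than PBE0-D3(BJ)/def2-SVP does, which would make it about -73 kcal/mol for this step.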